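`CS[C@H]1C[C@H:7]2[N:6]=[N:4][C@:8]1(C)[N:3]=[N:9]2>>CS[C@H]1C[CH:7]=[N:6][N:4]=[C:8]1C.[N:9]#[N:3]`

`C[C@@:8]12CC[C@@H:7]([N:6]=[N:4]1)[N:9]=[N:3]2>>C[C:8]1=[N:4][N:6]=[CH:7]CC1.[N:9]#[N:3]`

Taken from left to right as drawn, each of the two reactions is a retro-Diels-Alder loss of dinitrogen from the bridged adduct of an azine and an alkene or allene.

The two left-hand structures differ at a single position: one ring carbon bears a methylthio group in the methylthio member and a hydrogen atom in the hydrogen member. On the left-hand side of each reaction stands one bridged molecule, whose bridgehead carbons C7 and C8 are joined by three links: the nitrogen pair N6 and N4, the nitrogen pair N3 and N9, and a chain of two carbons. The right-hand side holds two molecules: a six-membered ring and dinitrogen. The dinitrogen consists of N3 and N9, and the ring contains C7, N6, N4 and C8. In both members, C8-N3 and N9-C7 are gone on the right. N3-N9 is a double bond on the left and a triple bond on the right. C8-N4 and C7-N6 are single on the left and double on the right, while N6-N4 is double on the left and single on the right. On each side of the methylthio member, the methylthio group sits on the ring carbon bonded to C8, next to an atom whose bonds change. In the hydrogen member, that carbon is a methylene unit.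

At neither level is a structure relaxed again: reactants and products stand as optimised at B3LYP-D3(BJ)/def2-SVP; the reaction energies compared are electronic ones, for the gas phase; lower means more negative or less positive, and a lower member is named only where the two differ by more than 1.0 kcal/mol; one definition serves both members: right-hand side less left-hand side, taken between the separate, relaxed molecules of the two sides. The methylthio member has a reaction energy of -34.0 kcal/mol at B3LYP-D3(BJ)/def2-SVP, the hydrogen member one of -32.3 kcal/mol: the methylthio member is lower in reaction energy by 1.7 kcal/mol. For the reaction energy at B3LYP-D3(BJ)/def2-TZVP the calculation returns -39.4 kcal/mol for the methylthio member and -37.3 kcal/mol for the hydrogen member; the methylthio member's reaction energy is the lower of the two, by 2.1 kcal/mol. The difference, the hydrogen member's reaction energy less the methylthio member's, is itself a reaction energy: that of a formal exchange, the hydrogen member's reaction run forwards and the methylthio member's run backwards. Putting B3LYP-D3(BJ)/def2-TZVP in place of B3LYP-D3(BJ)/def2-SVP shifts the methylthio member's reaction energy by -5.4 kcal/mol and the hydrogen member's by -5.0 kcal/mol; with its sign, the difference is +1.7 kcal/mol before and +2.1 kcal/mol after the change, 0.4 kcal/mol apart. For 416 counted pairs from 385 reactions of the class, this change of level shifts a reaction energy by 5.7 kcal/mol and the difference within a pair by 0.2 kcal/mol, median sizes; in eight pairs out of ten the difference changes by at most 0.5 kcal/mol; ranking is possible at B3LYP-D3(BJ)/def2-SVP for 191 pairs: at B3LYP-D3(BJ)/def2-TZVP the ranking comes out the same in 182, opposite in none, too close to call in 9; this pair is one of the pairs counted for the class. If a further pair from the class is to be judged, carry the difference at B3LYP-D3(BJ)/def2-SVP over unchanged; eight times out of ten the difference at B3LYP-D3(BJ)/def2-TZVP lies within 0.5 kcal/mol of that; the ranking is kept in 182 of 191 ranked pairs; a difference changes by 0.2 kcal/mol in the median, a reaction energy on its own shifts by 5.7 kcal/mol: at least twice as much; agreement between the two settings is counted; the accuracy of either level is a separate matter. The rule, applied to this pair, misses by 0.4 kcal/mol, within the 0.5 kcal/mol allowed; and the methylthio member keeps the lower reaction energy from B3LYP-D3(BJ)/def2-SVP to B3LYP-D3(BJ)/def2-TZVP.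

How often such an estimate holds was counted on some computed cases of the class; for further cases it may hold less often.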